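`COc1ccc([N:7]=[N+:4]=[N-:1])cc1.O=[N+]([O-])[CH:8]=[CH2:6]`

Let us begin with what both reactions share. Each one uses the same alkene, `[CH2:6]=[CH:8][N+](=O)[O-]`, with the nitro group on C8 and a methylene end at C6. Each one also uses an azide chain, N7, N4 and N1, and here is how the reaction is drawn for one of the two: `COc1ccc([N:7]=[N+:4]=[N-:1])cc1.O=[N+]([O-])[CH:8]=[CH2:6]>>COc1ccc([N:7]2[N:4]=[N:1][C@@H:8]([N+](=O)[O-])[CH2:6]2)cc1`. What can you read off that drawing? N7-C6 forms, N1-C8 forms, and C6-C8 and N4-N7 each drop to a single bond. The product, `COc1ccc(N2C[C@H]([N+](=O)[O-])N=N2)cc1`, has a five-membered ring.

Now, what differs? Only the group on N7. In one reaction the azide is the 4-methoxyphenyl compound, `COc1ccc([N:7]=[N+:4]=[N-:1])cc1`, and in the other it is the pentafluorophenyl compound, `[N-:1]=[N+:4]=[N:7]c1c(F)c(F)c(F)c(F)c1F`. Where does that group stand relative to the reacting atoms? Directly on one of them: N7 is itself an atom that takes a new bond.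

That leaves you with some open questions. Does the group on N7 touch the barrier? Does the bond at N7 look different at the transition state? What happens at the other end of the chain? Where does each reaction finish?

Take the barrier to begin with. Here the level is ωB97M-V/def2-TZVP//B3LYP-D3(BJ)/def2-SVP in the gas phase, energies are told in electronic energy and a barrier is measured from the separated molecules, save where something else is named. On that footing, going from the pentafluorophenyl member to the 4-methoxyphenyl member lowers the barrier in electronic energy above the separated molecules at ωB97M-V/def2-TZVP//B3LYP-D3(BJ)/def2-SVP in the gas phase by 1.1 kcal/mol, from 14.9 kcal/mol to 13.8 kcal/mol.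

Next, go to the two transition states and start with N7-C6, the bond on the atom that carries the group. The optimised structures have an N7-C6 distance of 2.01 Å at the transition state of the 4-methoxyphenyl member and an N7-C6 distance of 2.04 Å at the transition state of the pentafluorophenyl member.

Before you judge how far the bonds have come, you need one convention: the bond orders are of Wiberg's kind, in the IAO basis, at B3LYP-D3(BJ)/def2-SVP. What about N1-C8, at the other end of the chain, and the progress of the two new bonds? The two members are about the same in the N1-C8 distance and the mean share of their change in bond order that the two forming bonds have made, all at the transition state.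

How do the two new bonds compare within one molecule? N7-C6 at the transition state of the 4-methoxyphenyl member, 2.01 Å, is shorter than N1-C8, 2.20 Å, and N7-C6 at the transition state of the pentafluorophenyl member, 2.04 Å, is shorter than N1-C8, 2.19 Å.

How evenly do they change? The calculation assigns a synchronicity of 0.85 at the transition state of the 4-methoxyphenyl member and a synchronicity of 0.90 at the transition state of the pentafluorophenyl member. Where on the path does each saddle point stand? The transition state is early in both members.

And where does the step end? The reaction energy in electronic energy between the separate, relaxed molecules of the two sides at ωB97M-V/def2-TZVP//B3LYP-D3(BJ)/def2-SVP in the gas phase for the pentafluorophenyl member, -27.8 kcal/mol, is higher than that for the 4-methoxyphenyl member, -29.1 kcal/mol.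

Finally, look at the two barriers again, this time with the method that optimised the geometries. The barrier in electronic energy above the separated molecules at B3LYP-D3(BJ)/def2-SVP in the gas phase for the pentafluorophenyl member, 9.9 kcal/mol, and that for the 4-methoxyphenyl member, 9.2 kcal/mol, are about the same.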